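`CC[C:5](C)=[N+:3]=[N-:9].C[C:8]#[CH:4]>>CC[C@@:5]1(C)[N:3]=[N:9][CH:4]=[C:8]1C`

`CC[C:5](C)=[N+:3]=[N-:9].CS[C:8]#[CH:4]>>CC[C@@:5]1(C)[N:3]=[N:9][CH:4]=[C:8]1SC`

Each of the two reactions drawn here, read from left to right, is a 1,3-dipolar cycloaddition of a diazo compound to an alkyne.

The methyl member and the methylthio member differ at one position, the group on C8: a methyl group in the methyl member, and a methylthio group, bound through its sulfur atom, in the methylthio member. C8 is an alkyne carbon and a reacting atom, and the changed group sits directly on this atom, which receives a new bond. The diazo compound is common to both members: a chain of C5, N3 and N9, with C5 bearing one methyl and one ethyl group and N9 as the terminal nitrogen. Its partner in each member is a terminal alkyne, with C8 triple-bonded to C4 and C4 bearing a hydrogen atom. In both reactions two bonds form, C5-C8 and N9-C4, joining the two ends of the diazo unit to the two alkyne carbons. C5-N3 drops to a single bond, and C8-C4 drops to a double bond. Each product is a ring of five atoms, C5, N3, N9, C4 and C8, with one double bond between the two nitrogen atoms and another between C4 and C8. C5 is now a ring carbon with four single bonds, carrying its methyl and ethyl groups, and C8 carries the group that distinguishes the members.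

Both kinds of energy are asked on one set of geometries, optimised at B3LYP-D3(BJ)/def2-SVP, with the harmonic frequencies from there; no lower barrier is named where the two lie within 1.0 kcal/mol; a barrier means, for both members, the height above the separated molecules; the numbers compared are barriers at B3LYP-D3(BJ)/def2-SVP in the gas phase; 298.15 K and 1 atm, ideal gas, are the conditions of the free energies; from two separated molecules a barrier in free energy also counts the free motion that is lost when the two move as one at the saddle point, which the electronic energy leaves out. In electronic energy, the methyl member has a barrier of 12.0 kcal/mol and the methylthio member one of 5.7 kcal/mol: the two lie 6.3 kcal/mol apart, and the methylthio member has the lower barrier. The methyl member comes to a barrier of 24.8 kcal/mol in free energy, the methylthio member to one of 19.5 kcal/mol; the methylthio member's is the lower by 5.3 kcal/mol. Going from electronic energy to free energy, the barrier of the methyl member moves by +12.8 kcal/mol, that of the methylthio member by +13.8 kcal/mol: the gap (the methylthio member's barrier less the methyl member's) goes from -6.3 kcal/mol to -5.3 kcal/mol and so moves by 1.0 kcal/mol. Among 327 counted pairs that 313 reactions of the class form, a barrier's move has a median size of 12.8 kcal/mol, a gap's move one of 0.6 kcal/mol, and eight of ten gaps move by no more than 1.1 kcal/mol; of the 226 pairs whose gap is called in electronic energy, the order is kept in free energy by 196, turned round by none and too close to call for 30; the count holds this pair too. If a further pair of this class is in question, the estimate of the gap in free energy is the gap in electronic energy, to within 1.1 kcal/mol in eight cases of ten; against a gap's 0.6 kcal/mol, a barrier's own median move is 12.8 kcal/mol: twice as much or more; none of these numbers says how accurate the harmonic treatment is. This pair's gap moves by 1.0 kcal/mol, within the 1.1 kcal/mol that eight of ten keep; the order of the two holds, with the methylthio member the lower in electronic energy as in free energy.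

How often such an estimate holds was counted on some computed cases of the class; for further cases it may hold less often.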